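`COC(=O)[C:3]1=[CH:1][C@@H:7]2[C@](C)(C=O)C[C@H:5]1[O:2][C:8]2=O`

The bonds to be made and broken here include C7-C8 and C5-O2, in this reaction as drawn: `COC(=O)[C:3]1=[CH:1][C@@H:7]2[C@](C)(C=O)C[C@H:5]1[O:2][C:8]2=O>>COC(=O)[C:3]1=[CH:5]C[C@@](C)(C=O)[CH:7]=[CH:1]1.O=[C:8]=[O:2]`. As drawn, from left to right, this step is a retro-Diels-Alder loss of carbon dioxide from the bicyclic adduct of a 2-pyrone and an alkene.

What is the reactant? It is a bicycle. A six-membered carbocycle runs through C3, C1, C7, a quaternary carbon, a methylene carbon and C5, with a double bond between C3 and C1. C5 and C7 are the bridgeheads. A lactone bridge of two atoms spans them: O2 stands on C5, and the carbonyl carbon C8 stands on C7.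

What sits at the reacting atoms? C3 bears the methyl ester group. C1, C5 and C7 bear one hydrogen each. The remaining neighbour of C5 is the methylene carbon. The remaining neighbour of C7 is the quaternary carbon, which carries a methyl group and a formyl group. C8 bears its carbonyl oxygen.

Which bonds change? C7-C8 and C5-O2 break, and the bridge is lost as one molecule. O2-C8 rises to a double bond, and C8 ends as the carbon of carbon dioxide. C1-C3 drops to a single bond. C7-C1 and C3-C5 each rise to a double bond.

What is new in the carbocycle? It is now a six-membered ring with two conjugated double bonds, and the ester group stands on a carbon of that diene. C5 and C7 are now alkene carbons.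

In this class one molecule passes through the saddle point; its barriers here are measured from the reactant at its lowest located minimum, at B3LYP-D3(BJ)/def2-SVP, on that level's own geometries and harmonic frequencies, the gas ideal at 1 atm, 298.15 K. Zero-point energy, thermal enthalpy and entropy all change on the way up; the first two changes, and minus the temperature times the third, make the electronic barrier a free energy of activation. This step's barrier is 30.6 kcal/mol in electronic energy and 27.6 kcal/mol in free energy: a correction of -3.0 kcal/mol. Taken alone the entropy term amounts to -0.6 kcal/mol; with one molecule, translation is kept and rotation nearly so, and what changes is vibration. Counted over 244 of the class's steps, the correction has a median of -3.0 kcal/mol; the middle four fifths reach from -3.5 kcal/mol to -2.6 kcal/mol; the step told here lies inside that range. The rule to carry over: electronic barrier less 3.0 kcal/mol gives the barrier in free energy, within 0.5 kcal/mol for at least four in five counted steps. Here: 27.6 kcal/mol with the median correction, 27.6 kcal/mol by the calculation: 0.0 kcal/mol apart, inside the margin.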